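Look at the two ends of the open chain in this reaction, `[H]/[N:6]=[C:5](\C)C[CH2:7][C:3](C)(C)[NH2:2]>>C[C:3](C)=[NH:2].C[C:5]1([NH2:6])C[CH2:7]1`: one end is an imine carbon carrying a methyl group, the other a carbon carrying two methyl groups and an amino group. What is called its class here: steps of two public data sets, computed anew, whose bonds form, break and change in order between the same elements and in the same pattern as this one's.

Which atoms are which? C5 is the imine carbon, double-bonded to N6, and N6 bears one hydrogen. C3 is the carbon with the two methyl groups, and it also bears N2, the nitrogen of the amino group, with its two hydrogens, one of them H2. Two methylene groups link C3 and C5: C7 is bonded to C3, and the other, unlabelled, is bonded to C5.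

What does the chain lose? C3-C7 breaks, and N2-H2 breaks in the same step. What is new? C7-C5 forms, and N6-H2 forms. C3-N2 rises to a double bond, and C5-N6 drops to a single bond.

So the one molecule becomes two. The piece from the amine end is a small imine: C3 now bears its two methyl groups and a double bond to N2, which has one hydrogen left. The other molecule holds a new three-membered carbon ring, made of C5, C7 and the unlabelled methylene carbon, and C5 now bears its methyl group and an amino group, N6 with the former H2 and its original hydrogen.

And how do the reacting atoms stand at the saddle point? N2, H2, N6, C5, C7 and C3 form a ring of six atoms.

Gas phase, electronic energies, barriers from the minimum at the reactant end of the path; the geometries come from B3LYP-D3(BJ)/def2-SVP. Between B3LYP/def2-SVP and B3LYP-D3(BJ)/def2-SVP this step's barrier moves by +0.1 kcal/mol: from 65.2 kcal/mol to 65.3 kcal/mol. Among the 42 steps of its class computed alike the median move is -0.8 kcal/mol; between -2.1 kcal/mol and +0.1 kcal/mol lie eight of ten: this step lies at the upper edge of that span. In eight of ten or more of these steps the class's median, added to the barrier at B3LYP/def2-SVP, gave the barrier at B3LYP-D3(BJ)/def2-SVP to within 1.3 kcal/mol: on a next step of the class computed alike allow for that much. For this step the sum is 64.4 kcal/mol and the barrier at B3LYP-D3(BJ)/def2-SVP 65.3 kcal/mol: 0.9 kcal/mol apart, within the allowance; taken as it is, the barrier at B3LYP/def2-SVP misses that at B3LYP-D3(BJ)/def2-SVP by 0.1 kcal/mol; this step is one of the 42 steps counted. This step's barrier is better taken from ωB97M-V/def2-TZVP, which on the same geometries gives 73.3 kcal/mol.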